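Here is the problem as it is set. We take the step `C[CH2:9][CH2:1][CH:5](N)[N:6]=O>>N[CH:5]=[CH2:1].C[CH2:9][N:6]=O`, in which one molecule gives two. How high is the barrier, and which of C1-C9 and C9-N6 is further along at the transition state? The convention for the answer: what follows is electronic energy at B3LYP-D3/TZVP in the gas phase wherever nothing else is named, with each barrier counted from the reactant as the data set optimised it on its own. The energies are the RGD1 data set's own, at B3LYP-D3/TZVP; the set assigned the saddle point to this reaction with a trained classifier and reports no path followed from it at a DFT level; bond orders and charges are ours, at B3LYP-D3(BJ)/def2-SVP on the data set's geometries.

Let us read the structures. In the reactant `C[CH2:9][CH2:1][CH:5](N)[N:6]=O`, C5 carries the amino group and the nitroso nitrogen N6. C5 is bonded to the methylene C1, and C1 is bonded to the methylene C9, which carries the terminal methyl group. On the product side we have `[CH2:1]=[CH:5]N` and `C[CH2:9][N:6]=O`. So C1-C9 breaks and C5-N6 breaks. C9-N6 forms. C5-C1 rises to a double bond. The four reacting atoms C9, C1, C5 and N6 close a ring of four atoms at the saddle point.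

What would one say about the height before seeing any number? The forecaster reasoned that a shift through four centres should be costly, because overlap around so small a ring would be poor. It thought that the amino group on C5 could feed its lone pair toward C5 as C5-N6 stretches, and that this should ease the break. It reasoned that the nitroso group could take up charge on N6 as it detaches, and that its nitrogen lone pair would reach for C9. Even with this help the forecaster expected the barrier to stay in the range of four-membered sigma-bond exchanges.

For this step the calculation gives a barrier of 64.2 kcal/mol in electronic energy at B3LYP-D3/TZVP in the gas phase (above the reactant as the data set optimised it on its own). On the height: the blind forecast of 52.0 kcal/mol for the barrier in electronic energy at B3LYP-D3/TZVP in the gas phase (above the reactant as the data set optimised it on its own) came out 12.2 kcal/mol too low. Between the two sides the calculation gives a reaction energy of 20.9 kcal/mol in electronic energy at B3LYP-D3/TZVP in the gas phase (between the molecules of the two sides, each as the data set optimised it on its own). For the way back it gives a reverse barrier of 43.3 kcal/mol in electronic energy at B3LYP-D3/TZVP in the gas phase (above the separate products, each as the data set optimised it on its own).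

Next question: how stretched are the two breaking bonds at the saddle point? The forecaster expected a plain carbon-carbon bond such as C1-C9 to be almost cleaved there. It thought that C5-N6 should be the shorter of the two, because its break would be helped by the amino group. The saddle point shows lengths of 2.26 Å for C9-N6 and 2.29 Å for C1-C9 and 1.99 Å for C5-N6 at the transition state. On the carbon-carbon bond: the forecast of 2.15 Å for C1-C9 came out 0.14 Å too short, which counts as a hit. On the carbon-nitrogen bond: the forecast of 2.05 Å for C5-N6 came out 0.06 Å too long, which counts as a hit.

Now the question of how far each bond has come. We need a yardstick: charges are IAO charges and bond orders are Wiberg bond orders in the IAO basis, at B3LYP-D3(BJ)/def2-SVP on the data set's geometries. The ring at the saddle point holds a C9-N6 bond order of 0.38 at the transition state, a C1-C9 bond order of 0.39 and a C5-N6 bond order of 0.43. The bond that gains double-bond character in the drawing shows a C5-C1 bond order of 1.29. In shares of the change: C1-C9 has made 61% of its change in bond order, and C9-N6 has made 38% of its change in bond order. For the third bond, C5-N6 has made 55% of its change in bond order. Over the whole ring, on average the three forming and breaking bonds stand at 52% of their change in bond order, and the transition state is central. Do the ring atoms carry charge at the saddle point? The calculation gives a charge of 0.00 e on C5 at the transition state and a charge of 0.05 e on N6. For the pair we were asked about, at the transition state, C9-N6 is less advanced than C1-C9.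

In short: a barrier of 64.2 kcal/mol in electronic energy at B3LYP-D3/TZVP in the gas phase (above the reactant as the data set optimised it on its own); C1-C9 further along than C9-N6 at the transition state.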